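`CCOC(=O)C[C:7]#[CH:3].C[S:1][OH:2]`

Two bonds have to be made and one broken: C3-H2 and C7-S1 form and O2-H2 breaks, in the reaction `CCOC(=O)C[C:7]#[CH:3].C[S:1][OH:2]>>CCOC(=O)C[C:7](=[CH2:3])[S@:1](C)=[O:2]`. The step drawn here, read from left to right, is a syn addition of a sulfenic acid to an alkyne over five centres, giving the vinyl sulfoxide. The alkyne partner is the ethyl ester of a four-carbon acid. Its triple bond joins C7 to C3, which stands at the end of the chain and bears one hydrogen. C7 bears the methylene group that links the triple bond to the ester carbonyl. The other molecule is a sulfenic acid: S1 carries a methyl group and O2, and O2 carries H2. H2 passes from O2 to the terminal carbon C3, and S1 attaches to the inner alkyne carbon C7. In the product, C3-C7 is a double bond and C3 is a methylene end with two hydrogens. C7 now bears S1 beside the methylene group of the ester arm. S1 bears the methyl group, C7 and O2, is drawn with a double bond to oxygen, and is drawn as a stereocentre. Gas phase, electronic energies, barriers from the separated molecules; the geometries come from B3LYP-D3(BJ)/def2-SVP. The barrier of this step: 3.8 kcal/mol at B3LYP-D3(BJ)/def2-SVP; 10.5 kcal/mol at ωB97M-V/def2-TZVP; the move, +6.7 kcal/mol. Eight of ten of the 338 steps of its class computed alike show a move between +5.4 kcal/mol and +6.8 kcal/mol, with a median of +6.1 kcal/mol: this step lies inside that span. What carries over to a next step computed alike is the barrier at B3LYP-D3(BJ)/def2-SVP plus the class's median, with an allowance of 0.7 kcal/mol, as an estimate of the barrier at ωB97M-V/def2-TZVP: in the class itself that held for eight of ten or more of the steps. Left as they are, this step's two barriers are 6.7 kcal/mol apart; after the median is added the sum, 9.9 kcal/mol, stands 0.6 kcal/mol away, within the allowance. This step is one of the 338 steps counted.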